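Notes for later, on one step. The forecaster had the structures, the bonds that change, the level, the medium and the question, and it had no number of the calculation. The step as drawn: `c1ccc(C)c(c1)OCc1c(cccc1)-c1nnc(o1)Cc1[c:4]([Cl:9])nccc1.C[S-:1]>>c1cccc(OCc2c(-c3nnc(o3)Cc3cccn[c:4]3[S:1]C)cccc2)c1C.[Cl-:9]`. On the left C4 carries Cl9, and on the right it carries S1. C4-S1 forms and C4-Cl9 breaks. The drawing shows an attack of an anionic nucleophile on an aromatic carbon that bears a halogen.

Two guesses about the saddle point and one about the barrier have to be kept apart here. The forecaster reasoned that the ring nitrogen next to C4 was well placed to take up the negative charge of the attack. It thought that one ring nitrogen with no second acceptor would activate C4 only to a degree. The forecaster argued that sulfur was a soft nucleophile and that chloride was a good leaving group. Although chloride is far more stable than methanethiolate, the forecaster mistakenly judged the two anions fairly close in stability and chloride only slightly the better one. The forecaster pictured a fairly central transition state from that. It expected C4-Cl9 to be stretched at the saddle point and C4-S1 to be longer than in the product. It guessed a length for each of the two bonds.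

For the barrier, the forecaster assumed that the large substrate would hold the anion well before any attack. Giving up that binding should cost energy, and the ring should exact a further cost at the transition state. From those costs it guessed a value for the barrier.

On to the calculation. Both geometries and energies were computed with a neural network potential, OrbMol v2. Numbers mean gas-phase free energy (1 atm, 298 K, Grimme's treatment of low modes), counted from the complex of the two partners, if nothing else is said.

The substrate and the methanethiolate face a barrier of 19.4 kcal/mol. The blind forecast of 19.0 kcal/mol for the barrier came out 0.4 kcal/mol too low. Next comes a reaction energy that comes to -22.1 kcal/mol between the path's two minima, with the products still together as one complex. The barrier comes from a single initial conformer.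

Now the saddle point itself. GFN2-xTB supplied the Wiberg bond orders and the charges. The sulfur side comes with C4-S1 of length 1.78 Å at the product end of the path and C4-S1 at 2.27 Å at the transition state. The guess of 2.18 Å for C4-S1 proved 0.09 Å too short. For this bond the optimised structure shows a C4-S1 bond order of 0.46.

Over to the chlorine side, where the same structure has a C4-Cl9 bond order of 0.88. The geometries there give C4-Cl9 at 1.76 Å at the reactant end of the path and C4-Cl9 at 1.82 Å in the transition structure. The guess of 2.03 Å for C4-Cl9 lay 0.21 Å too long. The potential was fitted to ωB97M-V with def2-TZVPD. A fit to DFT on similar steps lowered the energy of the saddle point by three tenths of a kcal/mol.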